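`CC/[N:6]=[C:8](\C)[N:9](COC)[C:1](C)=O`

C1-N6 has to form and C1-N9 has to break: `CC/[N:6]=[C:8](\C)[N:9](COC)[C:1](C)=O>>CC[N:6](/[C:8](C)=[N:9]/COC)[C:1](C)=O`. As drawn, from left to right, this step is a 1,3-shift of an acyl group between the two nitrogens of an amidine. The reactant is an open-chain molecule with no formal charge, and its carbon C8 carries a methyl group and stands between the two nitrogens. N6 is double-bonded to C8 and bears an ethyl group. N9 is singly bonded to C8 and carries two further groups: a methoxymethyl group and the acetyl group, whose carbonyl carbon is C1. C1 also bears a methyl group and the carbonyl oxygen. N6 has two neighbours, N9 three. C1, N9, C8 and N6 make a chain of four atoms, with C1 at one end and N6 at the other. In this step C1-N6 forms and C1-N9 breaks. N9-C8 rises to a double bond, and C8-N6 drops to a single bond. In the product N6 is the nitrogen with three neighbours, and the acetyl group now stands on it. N9 has two neighbours, bearing the methoxymethyl group and joined to C8 by the new double bond. Measured from the reactant at its lowest located minimum, the two barriers share one level, B3LYP-D3(BJ)/def2-SVP, which also gave geometries and harmonic frequencies; the gas counts as ideal, 1 atm, 298.15 K; in this class one molecule passes through the saddle point. A Gibbs free energy of activation adds to the electronic barrier the changes in zero-point energy, thermal enthalpy and, times minus the temperature, entropy. A correction of -2.6 kcal/mol leads from this step's barrier of 31.8 kcal/mol in electronic energy to 29.2 kcal/mol in free energy. -0.9 kcal/mol is the entropy term by itself: translation and nearly all rotation of the single molecule carry through to the saddle point unchanged. Over 78 counted steps of the class: a median correction of -1.4 kcal/mol, -2.2 kcal/mol to -0.6 kcal/mol for four in five; this step's correction lies under that range. On a further step of the class take 1.4 kcal/mol off the electronic barrier and keep a margin of 0.8 kcal/mol: that held in at least four of five counted steps. What the median correction gives here, 30.4 kcal/mol, misses the computed 29.2 kcal/mol by 1.2 kcal/mol: outside the margin.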